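`[N-:4]=[N+:3]=[O:8].C[C:1](C1OCCO1)=[CH2:5]>>C[C@:1]1(C2OCCO2)[N:4]=[N:3][O:8][CH2:5]1`

`[N-:4]=[N+:3]=[O:8].C[C:1](CC#N)=[CH2:5]>>C[C@:1]1(CC#N)[N:4]=[N:3][O:8][CH2:5]1`

One class holds both reactions shown: taken from left to right as drawn, either one is a 1,3-dipolar cycloaddition of nitrous oxide to an alkene.

Same in both reactions: nitrous oxide stands on the left, with N4 as its terminal nitrogen, N3 in the middle and O8 at the other end, beside an alkene whose C1 carries a methyl group and whose C5 is the terminal methylene carbon. Each right-hand side is one molecule, with a ring of five atoms running C1, N4, N3, O8, C5 and back to C1. Two bonds are new there: O8-C5 and N4-C1. The C5-C1 double bond drops to a single bond, and O8-N3 drops to a single bond as well. The formal charges on N4 and N3 on the left are gone on the right.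

Only the group on C1 changes. The 1,3-dioxolan-2-yl member has a saturated five-membered ring with two oxygens, bonded to C1 through the carbon between those oxygens. The cyanomethyl member has a methylene carbon bearing a cyano group, bonded to C1 through that methylene. Either way the group stands directly on C1, an atom whose bonds change: on the left an alkene carbon, on the right the ring carbon that also holds N4, C5 and the methyl group.

At neither level is a structure relaxed again: reactants and products stand as optimised at B3LYP-D3(BJ)/def2-SVP; right-hand side less left-hand side, taken between the separate, relaxed molecules of the two sides: that is either member's reaction energy; what is compared throughout is the electronic reaction energy in the gas phase; two reaction energies within 1.0 kcal/mol of each other are too close to call; otherwise the more negative one is named as the lower.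

The 1,3-dioxolan-2-yl member has a reaction energy of -4.7 kcal/mol at B3LYP/def2-SVP, the cyanomethyl member one of -2.0 kcal/mol; the difference comes to 2.7 kcal/mol, and the lower value belongs to the 1,3-dioxolan-2-yl member.

For the reaction energy at B3LYP-D3(BJ)/def2-SVP the calculation returns -9.7 kcal/mol for the 1,3-dioxolan-2-yl member and -6.8 kcal/mol for the cyanomethyl member: the 1,3-dioxolan-2-yl member is lower in reaction energy by 2.9 kcal/mol.

Subtracting the 1,3-dioxolan-2-yl member's reaction energy from the cyanomethyl member's gives the energy of a formal exchange: the cyanomethyl member's reaction forwards, the 1,3-dioxolan-2-yl member's backwards.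

From B3LYP/def2-SVP to B3LYP-D3(BJ)/def2-SVP, -5.0 kcal/mol is the shift of the 1,3-dioxolan-2-yl member's reaction energy and -4.8 kcal/mol that of the cyanomethyl member's; with its sign, the difference is +2.7 kcal/mol before and +2.9 kcal/mol after the change, 0.2 kcal/mol apart.

For 245 counted pairs from 216 reactions of the class, a reaction energy shifts by 4.9 kcal/mol in the median, a difference by 0.5 kcal/mol (sizes only); eight in ten differences change by 0.9 kcal/mol at most; for the 181 pairs that can be ranked at B3LYP/def2-SVP, the ranking at B3LYP-D3(BJ)/def2-SVP is the same in 165, reversed in none and too close to call in 16; this pair was itself counted for the class.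

In the case of one more pair from this class, the difference at B3LYP/def2-SVP is kept as the estimate at B3LYP-D3(BJ)/def2-SVP, with 0.9 kcal/mol either way covering eight cases out of ten; of the 181 ranked pairs the ranking survives in 165; single reaction energies are shifted at least twice as much, 4.9 kcal/mol against 0.5 kcal/mol in the median; the counts compare one setting with the other and give no verdict on either level.

For this pair the rule is off by 0.2 kcal/mol, a miss within the 0.9 kcal/mol that covers eight pairs in ten; the 1,3-dioxolan-2-yl member stays the lower member, at B3LYP/def2-SVP and at B3LYP-D3(BJ)/def2-SVP.

How often such an estimate holds was counted on some computed cases of the class; for further cases it may hold less often.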